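`[cH:5]1[cH:6][cH:4][n:3][n:7][cH:2]1.CO/[CH:9]=[CH:8]/[N+](=O)[O-]>>CO[C@H:9]1[C@@H:4]2[CH:6]=[CH:5][C@@H:2]([N:7]=[N:3]2)[C@@H:8]1[N+](=O)[O-]`

`[cH:5]1[cH:6][cH:4][n:3][n:7][cH:2]1.CC/[CH:9]=[CH:8]/[N+](=O)[O-]>>CC[C@@H:9]1[C@H:4]2[CH:6]=[CH:5][C@H:2]([N:7]=[N:3]2)[C@H:8]1[N+](=O)[O-]`

The two reactions shown share their class: either one, taken from left to right as drawn, is a Diels-Alder reaction of an azine with an alkene or allene.

The two reactions differ in a single group on C9: a methoxy group in the methoxy member, an ethyl group in the ethyl member. On the left-hand side of each stand two molecules: the azine, a six-membered ring with N3 and N7 as neighbours, and an alkene whose double bond C9-C8 joins the carbon with that group to C8, the carbon with the nitro group. On the right-hand side stands one molecule, a bicycle with C2 and C4 as bridgeheads, linked by three bridges of two atoms each: N3-N7, C5-C6 and C9-C8. Two new bonds appear on the right-hand side: C4-C9 forms and C2-C8 forms. C9-C8 drops to a single bond. In the ring of the azine, C4-N3, N7-C2, C6-C4 and C5-C2 each drop to a single bond, while N3-N7 and C5-C6 each rise to a double bond. The changed group sits on an atom whose bonds change: on the left-hand side on C9 as an alkene carbon, on the right-hand side on C9 as a ring carbon bonded to C4 and C8. Its oxygen atom in the methoxy member and its methylene carbon in the ethyl member are the atoms attached to C9.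

Gas phase and electronic energy are common to the four reaction energies; lower means further towards the negative; at 1.0 kcal/mol or less apart, two reaction energies are too close to call; the same structures, those optimised at B3LYP-D3(BJ)/def2-SVP, are used at both levels; either member's reaction energy is a difference between the separate, relaxed molecules of the two sides: right-hand side less left-hand side.

For the reaction energy at M06-2X/def2-TZVP the calculation returns -3.3 kcal/mol for the methoxy member and -8.7 kcal/mol for the ethyl member; the two differ by 5.4 kcal/mol, with the ethyl member the lower.

At ωB97M-V/def2-TZVP, -7.0 kcal/mol is computed as the reaction energy of the methoxy member, -12.2 kcal/mol as that of the ethyl member; the difference comes to 5.2 kcal/mol, and the lower value belongs to the ethyl member.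

On paper, the ethyl member's reaction forwards and the methoxy member's backwards add up to an exchange, whose energy is the ethyl member's reaction energy less the methoxy member's.

Putting ωB97M-V/def2-TZVP in place of M06-2X/def2-TZVP shifts the methoxy member's reaction energy by -3.7 kcal/mol and the ethyl member's by -3.5 kcal/mol; the difference was -5.4 kcal/mol and becomes -5.2 kcal/mol: a change of 0.2 kcal/mol.

In this class, where 319 pairs of 277 reactions are counted, a pair's difference changes by a median of 0.3 kcal/mol, against 2.9 kcal/mol for a reaction energy alone, both as sizes; in eight pairs out of ten the change is 0.7 kcal/mol or less; ranking is possible at M06-2X/def2-TZVP for 234 pairs: at ωB97M-V/def2-TZVP the ranking comes out the same in 206, opposite in none, too close to call in 28; the pairs counted for the class include this pair.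

For one more pair from the class, no correction is applied: the difference at M06-2X/def2-TZVP is taken over at ωB97M-V/def2-TZVP, and eight times out of ten that misses by 0.7 kcal/mol or less; of the 234 ranked pairs the ranking survives in 206; for a single reaction energy the median shift is 2.9 kcal/mol: at least twice a difference's 0.3 kcal/mol; the accuracy of either level is not what these counts test.

Carried over unchanged, this pair's difference would be off by 0.2 kcal/mol, within the 0.7 kcal/mol allowed; the ethyl member stays the lower member, at M06-2X/def2-TZVP and at ωB97M-V/def2-TZVP.

How often such an estimate holds was counted on some computed cases of the class; for further cases it may hold less often.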